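Trace the step `C[C:8](/[CH:7]=[CH:5]/C1CC1)=[N+:4]=[N-:1]>>C[C:8]1=[CH:7][C@H:5](C2CC2)[N:1]=[N:4]1` along its path from the reactant end to the product end, and state where its transition state lies, how high its barrier is and what its reaction energy comes to.

The bond that has to be made is C5-N1, and the drawing shows no bond that has to be broken outright. N1 is the terminal nitrogen of the diazo group, and C5 is the alkene carbon that carries the cyclopropyl ring. Counting along the chain from that carbon, C5 is double-bonded to C7, C7 is singly bonded to C8, C8 carries the methyl group and is double-bonded to N4, and N4 is double-bonded to N1. In the reactant N4 bears the formal positive charge and N1 the formal negative charge; in the product neither atom bears a formal charge. The rest of the bonding has to be redrawn as well. C5-C7 drops to a single bond. C8-N4 drops to a single bond, and C7-C8 rises to a double bond. N4-N1 is drawn double on both sides of the arrow. The product contains a five-membered ring beside the cyclopropyl ring. C5 bears a hydrogen atom and the cyclopropyl ring in the product, and it is a stereocentre there.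

As drawn, from left to right, this step is a 1,5-electrocyclisation of a vinyldiazo compound to a 3H-pyrazole.

For the path, what follows is electronic energy at B3LYP-D3(BJ)/def2-SVP in the gas phase, with each barrier counted from the minimum at the reactant end of the path, wherever nothing else is named. The bond orders are of Wiberg's kind, in the IAO basis. Along the path the bonds change in one stage.

Where does the transition state lie? The transition state comes at 38% of the stretch of the path in which the bonds change. The bond to look at there is C5-N1: 38% of the way along the stretch of the path in which the bonds change, the electronic energy at B3LYP-D3(BJ)/def2-SVP in the gas phase lies 23.4 kcal/mol above the minimum at the reactant end of the path; C5-N1 measures 2.25 Å (bond order 0.41).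

How high is the barrier of this step? The step carries a 23.4 kcal/mol barrier above the minimum at the reactant end of the path, in electronic energy at B3LYP-D3(BJ)/def2-SVP in the gas phase. Beside it stands a 23.5 kcal/mol barrier above the minimum at the reactant end of the path, in electronic energy at ωB97M-V/def2-TZVP//B3LYP-D3(BJ)/def2-SVP in the gas phase.

How far has the bond change come at the transition state? Judged by how far the bond change has come at the transition state, 36% (under 40% early, over 60% late), the transition state is early; the per cent of the stretch says where it lies on the way, which is another measure.

At which point of the stretch is C5-N1 half changed? C5-N1 is half changed at 49% of the stretch of the path in which the bonds change.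

Then look at C5-N1 again: 98% of the way along the stretch of the path in which the bonds change, the electronic energy at B3LYP-D3(BJ)/def2-SVP in the gas phase lies 3.5 kcal/mol above the minimum at the reactant end of the path; C5-N1 measures 1.58 Å (bond order 0.93).

The path goes on beyond the point at 98% of that stretch: the energy there is still 10.7 kcal/mol above the minimum at the product end of the path. The step has a -7.2 kcal/mol reaction energy between the minima at the two ends of the path, in electronic energy at B3LYP-D3(BJ)/def2-SVP in the gas phase. This step's reaction energy is better taken from ωB97M-V/def2-TZVP, which on the same geometries gives -16.0 kcal/mol.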